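`CC(=O)c1ccc(/[N:4]=[CH:6]/[CH:1]=[CH:8]\[CH3:9])cc1`

H9-N4 has to be made and H9-C9 has to be broken, reading from left to right in `CC(=O)c1ccc(/[N:4]=[CH:6]/[CH:1]=[CH:8]\[CH3:9])cc1>>CC(=O)c1ccc([NH:4]/[CH:6]=[CH:1]\[CH:8]=[CH2:9])cc1`.

As drawn, from left to right, this step is a [1,5] sigmatropic shift of hydrogen from a methyl group, cis to the imine carbon and facing the lone pair of nitrogen, to the nitrogen of a 1-azadiene, giving a dienamine.

Notes on the reactant: it is an imine. N4 carries a benzene ring with an acetyl group para to it, holds no hydrogen and is double-bonded to C6. From C6 the chain runs to C1, then across a double bond to C8, and ends in C9, the methyl carbon with three hydrogens, H9 among them. C6, C1 and C8 each bear one hydrogen. The drawing also moves the double bonds along the chain: C9-C8 rises to a double bond and C1-C6 rises to a double bond, while C8-C1 drops to a single bond and C6-N4 drops to a single bond. New in the product: N4 now bears the former H9 as well as the aryl ring and C6, and C9 has become a methylene end with two hydrogens.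

Counted from the reactant at its lowest located minimum: electronic energies, gas phase, geometries from B3LYP-D3(BJ)/def2-SVP throughout.

The barrier of this step: 27.2 kcal/mol at B3LYP/def2-SVP; 25.8 kcal/mol at B3LYP-D3(BJ)/def2-SVP; the move, -1.4 kcal/mol.

The median move among 193 steps of its class computed alike is -0.7 kcal/mol; the middle eight tenths reach from -1.4 kcal/mol to -0.4 kcal/mol: this step lies at the lower edge of that span.

Take the barrier at B3LYP/def2-SVP of a next step computed alike and add the median of its class; the barrier at B3LYP-D3(BJ)/def2-SVP should lie within 0.7 kcal/mol of that: in eight of ten cases or more a counted step stayed within the allowance.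

Taken as it is, this step's barrier at B3LYP/def2-SVP misses the one at B3LYP-D3(BJ)/def2-SVP by 1.4 kcal/mol; the sum with the median is 26.5 kcal/mol, 0.7 kcal/mol the distance left: within the allowance.

This step is one of the 193 steps counted.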